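For the step `O=[C:8]=[C:5](Cl)Cl.CC(C)C[C:2]#[C:1]C(F)(F)F>>CC(C)C[C:2]1=[C:1](C(F)(F)F)[C:5](Cl)(Cl)[C:8]1=O`, which bonds change between the labelled atoms, what stands at each reacting atom, and what does the calculation give for the step's barrier?

The step drawn here, read from left to right, is a [2+2] cycloaddition of a ketene with an alkyne to a cyclobutenone.

C5-C1 and C8-C2 have to be made, and no bond has to be broken outright. In the ketene `O=[C:8]=[C:5](Cl)Cl`, C5 and C8 are joined by a double bond, and C5-C8 drops to a single bond. In the alkyne `CC(C)C[C:2]#[C:1]C(F)(F)F`, C1 and C2 are joined by a triple bond, and C2-C1 ends as the double bond of the cyclobutenone `CC(C)C[C:2]1=[C:1](C(F)(F)F)[C:5](Cl)(Cl)[C:8]1=O`. C8 is the ketene carbon that bears the oxygen atom, and its new bond to C2 gives it a third neighbour. C5 is the ketene's terminal carbon and carries two chlorine atoms, and its new bond to C1 gives it a fourth neighbour. C1 carries the trifluoromethyl group. C2 carries an isobutyl group, attached through its methylene carbon, and that methylene carbon is joined to a methine carbon with two methyl groups. Neither C1 nor C2 bears a hydrogen atom. The ring of the product holds four carbon atoms, running C1, C2, C8, C5, and the two alkyne carbons are its alkene carbons. The carbonyl carbon C8 therefore has the isobutyl-bearing carbon as a ring neighbour, and the dichlorinated carbon C5 has the carbon bearing the trifluoromethyl group as one.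

Barriers are heights above the separated molecules; the barriers told here are electronic energies, all at B3LYP-D3(BJ)/def2-SVP; every structure stays as optimised in the gas phase; a solvent model changes the energy alone. This step's barrier is 14.8 kcal/mol in the gas phase and 13.9 kcal/mol in a conductor-like polarizable continuum model of toluene: the change of medium shifts the barrier by -0.9 kcal/mol. Across the 102 steps counted in this class, this change of medium moves the barrier by -0.9 kcal/mol in the median; -1.5 kcal/mol to -0.2 kcal/mol covers eight of ten steps; this step, itself counted, lies within that span. If a further step of this class is in question, the class's rule gives that step's barrier in the conductor-like model of toluene as the one in the gas phase less 0.9 kcal/mol; the margin on that is 0.7 kcal/mol, the span's greatest distance from the median; the margin tells how well the one medium's barrier can stand in for the other's, nothing on the continuum model's accuracy; more than half of the median shift is margin here (0.7 kcal/mol of 0.9 kcal/mol): the direction carries to a further step, the size much less so. For the step at hand, 14.8 kcal/mol less 0.9 kcal/mol gives 13.9 kcal/mol, the very value computed in the conductor-like model of toluene, to the tenth; had nothing been taken off, 0.9 kcal/mol would lie between the two.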